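The question is which bonds change in `[CH:9]#[N+:5][S-:1].c1coc([C:7]2=[CH:8]CCC2)n1>>c1coc([C@:7]23CCC[C@H:8]2[CH:9]=[N:5][S:1]3)n1`, and how high the barrier of this step is.

Start with the groups on the reacting atoms. One partner, `[CH:9]#[N+:5][S-:1]`, is a nitrile sulfide, a chain of three heavy atoms: C9, N5 and S1. C9 carries one hydrogen and a triple bond to N5. N5 bears a formal positive charge. S1 stands at the end of the chain, with a single bond to N5 and a formal negative charge.

The other partner, `[CH:8]1=[C:7](c2ncco2)CCC1`, is a cyclopentene with an oxazole ring on one alkene carbon. That carbon is C7: its neighbours are C8, a ring methylene and the oxazole carbon between the ring oxygen and the ring nitrogen. C8, the other alkene carbon, carries one hydrogen and a ring methylene. The two alkene carbons therefore differ as drawn: C7 bears the oxazole ring and no hydrogen, and C8 bears a hydrogen.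

The product `[CH:9]1=[N:5][S:1][C@@:7]2(c3ncco3)CCC[C@@H:8]12` shows how the two ends of the chain meet these carbons. S1 is bonded to C7, the carbon with the oxazole ring, and C9 is bonded to C8, the carbon with the hydrogen. Two bonds form in this step, one at each end of the chain. The product holds a new five-membered ring of three carbons, one nitrogen and one sulfur, and this ring shares one bond with the cyclopentane ring. C9 keeps its hydrogen, the formal charges are gone, and C7 and C8 are drawn as stereocentres.

No structure was relaxed in a solvent: each number there rests on single points at the gas-phase geometries and is set against the gas phase; energies are electronic, at B3LYP-D3(BJ)/def2-SVP, the barrier counted from the complex of the two partners; 0.5 kcal/mol or less counts as about the same. For this step the calculation finds a barrier of 9.1 kcal/mol in the gas phase. For acetonitrile, the conductor-like model raises the barrier by 0.2 kcal/mol; SMD lowers it by 0.1 kcal/mol: both count as about the same as in the gas phase. The oxazole ring stands unchanged on both sides of the arrow. For toluene, the conductor-like model raises the barrier by 0.1 kcal/mol; SMD raises it by 0.1 kcal/mol: both count as about the same as in the gas phase. The three ring methylene groups of the cyclopentene carry no changing bond either. In the conductor-like model the barrier comes out about the same in acetonitrile and in toluene: 0.1 kcal/mol apart. By charge is meant the IAO charge. The labelled atoms are, as drawn, C9, N5 and S1 of the nitrile sulfide and C7 and C8 of the alkene; at them C9-C8 and S1-C7 form, C8-C7 drops to a single bond, and C9-N5 goes from a triple to a double bond. At the transition state the labelled atoms bear about as much charge, signs aside, as at the reactant end of the path. Take 100 steps computed alike whose labelled atoms bear about as much charge, signs aside, at the transition state: acetonitrile in the conductor-like model lowers the barrier in 46 of them, leaves it about the same in 36 and raises it in 18; this step is among the 36 with about the same barrier; in SMD acetonitrile leaves this step's barrier about the same.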